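`O=[C:6]=[CH:1]C(F)(F)F.C1C[CH:7]=[CH:5]O1`

Two bonds have to be made, C1-C5 and C6-C7, and none has to be broken outright. What does that mean for the two molecules? The first partner, `O=[C:6]=[CH:1]C(F)(F)F`, carries a trifluoromethyl group on C1, and C1 is doubly bonded to C6, which is itself doubly bonded to oxygen. The second partner, `C1C[CH:7]=[CH:5]O1`, is a five-membered ring in which C5 sits next to the ring oxygen and is doubly bonded to C7. In the product `O=[C:6]1[C@H:1](C(F)(F)F)[C@H:5]2OCC[C@@H:7]12` the bond C1-C6 drops to a single bond. The bond C7-C5 drops to a single bond too. The atoms C1, C5, C7 and C6 then close a four-membered ring fused to the five-membered one, and the carbonyl oxygen stays on C6.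

That much the drawings say. How high is the saddle point between the two sides, and how firmly does the answer depend on the level at which it is asked? A convention is needed before any energy: what follows is electronic energy at B3LYP-D3(BJ)/def2-SVP in the gas phase wherever nothing else is named, with each barrier counted from the separated molecules. The saddle point and the minima on both sides were optimised at B3LYP-D3(BJ)/def2-SVP; every other level is a single point on those structures.

What does going to each of the other levels do to the barrier? Take the nearest name to begin with: set against B3LYP-D3(BJ)/def2-SVP, B3LYP-D3(BJ)/6-31G(d)//B3LYP-D3(BJ)/def2-SVP lowers the barrier, counted from the separated molecules, by 1.1 kcal/mol, both in electronic energy in the gas phase. Next in the list, set against B3LYP-D3(BJ)/def2-SVP, M06-2X/def2-TZVP//B3LYP-D3(BJ)/def2-SVP raises the barrier, counted from the separated molecules, by 6.8 kcal/mol, both in electronic energy in the gas phase. Two levels remain that share part of their name. For the one, set against B3LYP-D3(BJ)/def2-SVP, ωB97X-D/6-311+G(d,p)//B3LYP-D3(BJ)/def2-SVP raises the barrier, counted from the separated molecules, by 2.8 kcal/mol, both in electronic energy in the gas phase. For the other, set against B3LYP-D3(BJ)/def2-SVP, ωB97X-D/def2-TZVP//B3LYP-D3(BJ)/def2-SVP raises the barrier, counted from the separated molecules, by 5.1 kcal/mol, both in electronic energy in the gas phase.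

And the heights themselves, in the same order? In the calculation, the barrier in electronic energy above the separated molecules in the gas phase, always with the saddle point and the minima on both sides as optimised at B3LYP-D3(BJ)/def2-SVP, comes to 9.4 kcal/mol at B3LYP-D3(BJ)/def2-SVP, 8.3 kcal/mol at B3LYP-D3(BJ)/6-31G(d), 16.2 kcal/mol at M06-2X/def2-TZVP, 12.2 kcal/mol at ωB97X-D/6-311+G(d,p) and 14.5 kcal/mol at ωB97X-D/def2-TZVP.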